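The question: in `Fc1ccccc1[C:4]#[N+:9][S-:1].C[C:5](C=O)=[CH2:7]>>C[C@@:5]1(C=O)[C:4](c2ccccc2F)=[N:9][S:1][CH2:7]1`, which bonds change, what does the transition state look like, and how high is the barrier?

On the left, C4 carries a fluorophenyl group and is triple-bonded to N9. N9 bears S1 and holds the formal positive charge, while S1 holds the formal negative one. In the other molecule, C5 carries a methyl group and the aldehyde group and is double-bonded to C7, a methylene end. Partner A is `Fc1ccccc1[C:4]#[N+:9][S-:1]`, which bears S1, C4 and N9, and partner B is `[CH2:7]=[C:5](C)C=O`, which bears C5 and C7.

As drawn, from left to right, this step is a 1,3-dipolar cycloaddition of a nitrile sulfide to an alkene.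

Two bonds form: C4-C5 and S1-C7. C4-N9 drops to a double bond. C5-C7 drops to a single bond. The product holds a five-membered ring.

From the structures alone, the forecaster reasoned that the negatively charged sulfur end should pair with the electron-poor terminal carbon C7. It expected S1-C7 to be the more developed bond at the transition state. It reasoned that C4-C5 should lag because C5 would be the less electrophilic alkene carbon and would end up quaternary. The forecaster expected the S1-C7 distance to stay numerically larger than the C4-C5 distance because a sulfur-carbon bond would be long by nature. It expected the new quaternary centre and the loss of freedom in a bimolecular step to add to the free-energy cost.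

What does the saddle point look like? The optimised structure, with the aldehyde carbonyl group s-trans to the C5-C7 double bond, has lengths of 2.35 Å for C4-C5 and 2.43 Å for S1-C7 at the transition state. The forecast of 2.30 Å for C4-C5 was 0.05 Å too short, which counts as a hit. For the sulfur contact, the forecast of 2.45 Å for S1-C7 was 0.02 Å too long, which counts as a hit. The product end of the path has C4-C5 measuring 1.55 Å at the product end of the path and S1-C7 measuring 1.85 Å.

How far has each bond come? Charges are IAO charges and bond orders are Wiberg bond orders in the IAO basis, at B3LYP-D3(BJ)/def2-SVP. C4-C5 has made 25% of its change in bond order at the transition state, and S1-C7 has made 43% of its change in bond order. On the relative progress of the two new bonds, the blind forecast that S1-C7 would be further along than C4-C5 at the transition state has the numbers leaning in its favour: they put S1-C7 ahead, though not by enough on every measure for a firm call. The two old multiple bonds show a bond order of 2.15 for C4-N9 at the transition state and a bond order of 1.45 for C5-C7. On average the two forming bonds stand at 34% of their change in bond order, and this is an early transition state. The path has a single stage.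

Which way does charge move? Partner A has given up 0.14 e of charge at the transition state, and partner B has taken up 0.14 e of charge at the transition state.

The energies come next. The level is ωB97M-V/def2-TZVP//B3LYP-D3(BJ)/def2-SVP in the gas phase and the energies are given in free energy (low modes after Grimme, 1 M), unless something else is named; a barrier is counted from the separated molecules. What does it cost to bend each partner into shape? The electronic distortion energy of partner A at B3LYP-D3(BJ)/def2-SVP in the gas phase, 17.4 kcal/mol, is larger than that of partner B, 8.4 kcal/mol. Against this stands an electronic interaction energy of -24.1 kcal/mol between the two distorted partners at the transition state at B3LYP-D3(BJ)/def2-SVP in the gas phase.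

How high is the barrier? The calculation arrives at an 18.1 kcal/mol barrier in free energy (low modes after Grimme, 1 M) above the separated molecules at ωB97M-V/def2-TZVP//B3LYP-D3(BJ)/def2-SVP in the gas phase. The blind forecast of 22.0 kcal/mol for the barrier in free energy (low modes after Grimme, 1 M) above the separated molecules at ωB97M-V/def2-TZVP//B3LYP-D3(BJ)/def2-SVP in the gas phase was 3.9 kcal/mol too high.

Where does the step end? Its balance is a reaction energy in free energy (low modes after Grimme, 1 M) between the separate, relaxed molecules of the two sides at ωB97M-V/def2-TZVP//B3LYP-D3(BJ)/def2-SVP in the gas phase that comes to -29.1 kcal/mol.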